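`c1(c(O)c(O)cc(C(O[CH2:9][C@H:7]2[O:5][CH2:6][C@H:2]([O:10]C(=O)c3cc(O)c(c(O)c3)O)[C@@H:1]([OH:8])[C@@H:3]2[OH:4])=O)c1)O`

The part that moves is the ring C7-C3-C1-C2-C6-O5, a saturated ring of carbons with O5 as its only ring oxygen. Here is the whole molecule: `c1(c(O)c(O)cc(C(O[CH2:9][C@H:7]2[O:5][CH2:6][C@H:2]([O:10]C(=O)c3cc(O)c(c(O)c3)O)[C@@H:1]([OH:8])[C@@H:3]2[OH:4])=O)c1)O`. The step is a tetrahydropyran ring leaving its chair. Going round from the oxygen, C7 carries C9, a methylene whose oxygen is esterified by a galloyl group, C3 carries the hydroxyl O4, C1 carries the hydroxyl O8, C2 carries O10, the oxygen of a second galloyl ester, and C6 is a bare methylene between C2 and O5. The origin of geometries and energies is a neural network potential named OrbMol v2. The esters reach out from the ring through C9 and through O10, and each ends in an aromatic ring with its own hydroxyl groups; these arms ride along while the ring folds. The potential was fitted to ωB97M-V/def2-TZVPD. The drawing leaves several things open, and I want them written as questions before going on. Which way do the groups on C7, C3, C1 and C2 point in the starting ring? What shape does the ring start in, and what shape does it reach? How deep is the pucker at each of the stationary points? What does the climb cost, and where does the ring end up on the energy scale? Now the answers, in order. In the chair, C9 on C7 is equatorial, O4 on C3 is equatorial, O8 on C1 is equatorial and O10 on C2 is equatorial. The ring starts as a chair and ends as a twist-boat. The total pucker of the ring goes from 0.57 Å in the chair to 0.55 Å at the saddle point and to 0.75 Å in the twist-boat. Energies come next, and they need a reference. Energies are gas-phase electronic energy, counted from the first minimum. The ring has to climb a barrier of 9.0 kcal/mol. The path started from one starting conformer. The second minimum sits 4.1 kcal/mol above the first. The twist-boat then needs 4.9 kcal/mol for the reverse step. This is the first leg of a ring inversion; the way on to the other chair was not computed.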